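`COC(OC)[C@H:9]1[C:8](OC)=[C:2](OC)[C:3]1=O`

This case opens with the substituents, which can be read straight from the drawing. The reactant is a cyclobutenone, a four-membered ring that holds the ketone carbon C3 with its oxygen and three further carbons. C2 and C8 are joined by the ring's double bond, and each of them carries a methoxy group. C9 is the saturated ring carbon: it bears one hydrogen and a dimethoxymethyl group, it is the one stereocentre of the molecule, and it is bonded to both C3 and C8. The ketone carbon therefore has a methoxy-bearing alkene carbon on one side and the substituted saturated carbon on the other.

The reaction as drawn is `COC(OC)[C@H:9]1[C:8](OC)=[C:2](OC)[C:3]1=O>>COC(OC)/[CH:9]=[C:8](\OC)[C:2](OC)=[C:3]=O`. Atom by atom, the two sides have the same composition, and the step is an isomerisation. On the right the ring is gone, and the same carbons form an open chain that runs from C3 through C2 and C8 to C9. The drawing asks for one broken bond and none formed: C3-C9 breaks. Everything else is a change of order along the chain. C3-C2 rises to a double bond, which gives C3 two double bonds, one to its oxygen and one to C2, and the end of the chain is a ketene. C2-C8 drops to a single bond. C8-C9 rises to a double bond, so C9 is an alkene carbon and no longer a stereocentre. No group migrates: the methoxy groups stay on C2 and C8, and C9 keeps its hydrogen and its dimethoxymethyl group. The product as drawn also has a defined geometry at C8-C9, with the dimethoxymethyl group and the methoxy group on C8 cis to each other. How high does the saddle point between these two structures stand?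

No structure was relaxed in a solvent: each number there rests on single points at the gas-phase geometries and is set against the gas phase; energies are electronic, at B3LYP-D3(BJ)/def2-SVP, the barrier counted from the minimum at the reactant end of the path; 0.5 kcal/mol or less counts as about the same. In the calculation, this ring opening carries a barrier of 25.8 kcal/mol in the gas phase. Acetonitrile raises the barrier by 1.6 kcal/mol in the conductor-like model and raises it by 1.9 kcal/mol in SMD. Toluene raises the barrier by 0.9 kcal/mol in the conductor-like model and raises it by 1.2 kcal/mol in SMD. Of the two solvents in the conductor-like model, acetonitrile gives the higher barrier, by 0.7 kcal/mol. Charges are IAO charges. The labelled atoms are, as drawn, the ring carbons C2, C3, C8 and C9 of the reactant, and the bonds that change at them are C3-C9, C3-C2, C8-C9 and C2-C8. The labelled atoms bear 0.11 e more charge, whatever its sign, at the transition state than at the reactant end of the path. Of every 100 steps computed alike whose labelled atoms bear over 0.10 e more charge, signs aside, at the transition state, acetonitrile in the conductor-like model lowers the barrier in 62, leaves it about the same in 21 and raises it in 17: this step is one of the 17 with the higher barrier; in SMD acetonitrile raises this step's barrier.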